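Bonds to make and break in `O=[C:4]([CH:1]=[N+:5]=[N-:6])[CH2:2]c1ccccn1>>[N:6]#[N:5].O=[C:4]=[CH:1][CH2:2]c1ccccn1`: C2-C1 is the one to make, C2-C4 and C1-N5 are the two to break. The step drawn here, read from left to right, is a Wolff rearrangement.

Left side, one molecule: a diazo ketone. C4 is the carbonyl carbon, bonded to its oxygen and to two carbons, C1 and C2. C1 carries one hydrogen and the diazo unit, with N5 as the central nitrogen, formally positive, and N6 as the terminal nitrogen, formally negative. C2 is a methylene carbon whose other bond runs to a six-membered pyridine ring, at the ring carbon next to the ring nitrogen.

Right side, two neutral molecules. One is molecular nitrogen, made up of N5 and N6; N5-N6 is drawn double on the left and triple on the right. The other is a ketene, with C4 double-bonded to the oxygen and to C1. Note for later: C4-C1, drawn single on the left, rises to a double bond. C2, with the pyridine ring on it, passes from C4 to C1, which on the product side bears C2, one hydrogen and C4.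

Reaction energies are differences between the separate, relaxed molecules of the two sides; only the level of the energy changes: the geometries are those of B3LYP-D3(BJ)/def2-SVP; the comparison is of electronic energies in the gas phase. At M06-2X/def2-TZVP this step's reaction energy is -30.2 kcal/mol; at ωB97M-V/def2-TZVP it is -31.5 kcal/mol; the shift is -1.3 kcal/mol. Within the class, over 110 counted steps, the shift has its median at -1.4 kcal/mol; -1.6 kcal/mol to -1.2 kcal/mol holds eight of ten; among those counted, this step lies inside that span. With a further step of this class in hand, take 1.4 kcal/mol off the value at M06-2X/def2-TZVP, and the result estimates its reaction energy at ωB97M-V/def2-TZVP, with a margin of 0.2 kcal/mol, as far as that span reaches from the median; what the margin covers is the shift's spread among the counted steps, not the error of either level. For this step the rule yields -30.2 kcal/mol less 1.4 kcal/mol, that is -31.6 kcal/mol, against -31.5 kcal/mol at ωB97M-V/def2-TZVP; the difference, 0.1 kcal/mol, is inside the margin.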